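Look at what sits on the reacting atoms in `CC[CH:7]=[N+:3]=[N-:9].FC(F)[C:1]#[CH:5]>>CC[C@H:7]1[N:3]=[N:9][C:1](C(F)F)=[CH:5]1`: an ethyl group and one hydrogen on C7, a difluoromethyl group on C1, one hydrogen on C5, and no substituent at all on N9. The step drawn here, read from left to right, is a 1,3-dipolar cycloaddition of a diazo compound to an alkyne. What do you have on the left? The diazo compound `CC[CH:7]=[N+:3]=[N-:9]` is an open chain: C7 is double-bonded to N3, and N3 is double-bonded to the terminal N9, with a formal plus charge on N3 and a formal minus charge on N9. Its partner, the alkyne `[CH:5]#[C:1]C(F)F`, has a triple bond between C1 and the terminal carbon C5. And on the right? The product `CC[C@@H:7]1[CH:5]=[C:1](C(F)F)[N:9]=[N:3]1` is a single molecule with a ring of five atoms, C7, N3, N9, C1 and C5, and with no formal charge on N3 or N9. Which bonds are new? Two bonds form: C7-C5 and N9-C1. Which are gone? No bond breaks outright. C7-N3 drops to a single bond, and C5-C1, triple in the alkyne, is a double bond in the ring. C7 now has four single bonds: to its ethyl group, its hydrogen, N3 and C5.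

One set of geometries, optimised at B3LYP-D3(BJ)/def2-SVP, serves both levels; the comparison is of electronic energies in the gas phase; by reaction energy is meant the difference between the separate, relaxed molecules of the two sides. At B3LYP-D3(BJ)/def2-SVP this step's reaction energy is -60.3 kcal/mol; at ωB97M-V/def2-TZVP it is -62.7 kcal/mol; that is a shift of -2.4 kcal/mol. Within the class, over 479 counted steps, the median shift is -2.4 kcal/mol, with eight of ten between -4.2 kcal/mol and -0.6 kcal/mol; among those counted, this step lies inside that span. With a further step of this class in hand, the class's rule gives its reaction energy at ωB97M-V/def2-TZVP as the one at B3LYP-D3(BJ)/def2-SVP less 2.4 kcal/mol, usually to within 1.8 kcal/mol, as far as that span reaches from the median; such a margin covers the move from one level to the other and says nothing of the error left at the second. On this step -60.3 kcal/mol less 2.4 kcal/mol gives -62.7 kcal/mol, which is the value computed at ωB97M-V/def2-TZVP to the tenth.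

How often such an estimate holds was counted on some computed cases of the class; for further cases it may hold less often.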